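`C[C:4](CCC#N)=[O+:9][BH3-:6]`

The carbonyl carbon C4 carries a methyl group and a chain of two methylene groups capped by a cyano group. Its partner O9 bears a formal positive charge and is bonded to B6, which bears a formal negative charge and three hydrogens, H6 among them. The step as drawn is `C[C:4](CCC#N)=[O+:9][BH3-:6]>>C[C@@H:4](CCC#N)[O:9][BH2:6]`. As drawn, from left to right, this step is a hydride shift from boron to carbon in the Lewis adduct of a borane and a carbonyl compound. H6-C4 forms and B6-H6 breaks, and in the same step C4-O9 drops to a single bond.

The forecaster reasoned that boron on O9 would polarize the carbonyl and leave positive character on C4. The methyl group and the chain should make C4 slightly less electrophilic than an aldehyde carbon. That should put the barrier somewhat above that of the simplest carbonyl. The forecaster thought the cyano group too remote to matter much. The forecaster expected the shift of H6 to be easy, since the hydride would start close to its destination and the boron-oxygen contact would strengthen along the way. The forecaster also expected the step to release energy, since a weak boron-hydrogen bond and a carbon-oxygen pi bond would be exchanged for a strong carbon-hydrogen bond and a strong boron-oxygen bond.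

One saddle point can be quoted as several barriers, and the first task is to fix the convention. Energies are given in electronic energy at ωB97M-V/def2-TZVP//B3LYP-D3(BJ)/def2-SVP in the gas phase, unless something else is named, and a barrier is counted from the reactant at its lowest located minimum. For this saddle point the calculation finds a 13.4 kcal/mol barrier in electronic energy above the reactant at its lowest located minimum at ωB97M-V/def2-TZVP//B3LYP-D3(BJ)/def2-SVP in the gas phase. On the height of the climb: the blind forecast of 13.0 kcal/mol for the barrier in electronic energy above the reactant at its lowest located minimum at ωB97M-V/def2-TZVP//B3LYP-D3(BJ)/def2-SVP in the gas phase came out 0.4 kcal/mol too low, which counts as a hit.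

The path itself offers a second starting point, with a 13.4 kcal/mol barrier in electronic energy above the minimum at the reactant end of the path at ωB97M-V/def2-TZVP//B3LYP-D3(BJ)/def2-SVP in the gas phase.

The level of theory is the next variable, and the barrier in electronic energy above the reactant at its lowest located minimum in the gas phase, always with the saddle point and the minima on both sides as optimised at B3LYP-D3(BJ)/def2-SVP, comes to 15.6 kcal/mol at B3LYP-D3(BJ)/def2-SVP, 14.2 kcal/mol at B3LYP-D3(BJ)/def2-TZVP, 12.9 kcal/mol at M06-2X/6-311+G(d,p), 13.3 kcal/mol at M06-2X/def2-TZVP and 13.4 kcal/mol at ωB97M-V/def2-TZVP. Level by level, set against B3LYP-D3(BJ)/def2-SVP, B3LYP-D3(BJ)/def2-TZVP//B3LYP-D3(BJ)/def2-SVP lowers the barrier, counted from the reactant at its lowest located minimum, by 1.4 kcal/mol, both in electronic energy in the gas phase. Next, set against B3LYP-D3(BJ)/def2-SVP, M06-2X/6-311+G(d,p)//B3LYP-D3(BJ)/def2-SVP lowers the barrier, counted from the reactant at its lowest located minimum, by 2.7 kcal/mol, both in electronic energy in the gas phase. Finally among the levels, set against B3LYP-D3(BJ)/def2-SVP, M06-2X/def2-TZVP//B3LYP-D3(BJ)/def2-SVP lowers the barrier, counted from the reactant at its lowest located minimum, by 2.3 kcal/mol, both in electronic energy in the gas phase.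

The medium comes last. Going from the gas phase to a conductor-like polarizable continuum model of acetonitrile at B3LYP-D3(BJ)/def2-SVP, in electronic energy, raises the barrier, counted from the reactant at its lowest located minimum, by 3.5 kcal/mol. Likewise, going from the gas phase to the SMD (solvation model based on density) continuum model of acetonitrile at B3LYP-D3(BJ)/def2-SVP, in electronic energy, raises the barrier, counted from the reactant at its lowest located minimum, by 4.3 kcal/mol. In the next comparison, going from the gas phase to a conductor-like polarizable continuum model of toluene at B3LYP-D3(BJ)/def2-SVP, in electronic energy, raises the barrier, counted from the reactant at its lowest located minimum, by 1.9 kcal/mol. The last of the four reads the same way: going from the gas phase to the SMD (solvation model based on density) continuum model of toluene at B3LYP-D3(BJ)/def2-SVP, in electronic energy, raises the barrier, counted from the reactant at its lowest located minimum, by 1.9 kcal/mol.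

The step leads to the product `BO[C@@H](C)CCC#N`. The calculation finds a reaction energy in electronic energy between the minima at the two ends of the path at ωB97M-V/def2-TZVP//B3LYP-D3(BJ)/def2-SVP in the gas phase that comes to -34.0 kcal/mol. The same step shows a reaction energy in electronic energy between the separate, relaxed molecules of the two sides at ωB97M-V/def2-TZVP//B3LYP-D3(BJ)/def2-SVP in the gas phase that comes to -34.8 kcal/mol. The geometry's own level yields a reaction energy in electronic energy between the minima at the two ends of the path at B3LYP-D3(BJ)/def2-SVP in the gas phase that comes to -33.4 kcal/mol. The blind forecast of -34.0 kcal/mol for the reaction energy in electronic energy between the separate, relaxed molecules of the two sides at ωB97M-V/def2-TZVP//B3LYP-D3(BJ)/def2-SVP in the gas phase came out 0.8 kcal/mol too high, which counts as a hit.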